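The reactant `[CH3:6][CH2:4][N:1](O)[N:2]=[O:5]` carries three groups on the nitrogen N1: a hydroxyl group, a nitroso group made of N2 and O5, and an ethyl group whose methylene carbon is C4 and whose methyl carbon is C6. The whole step, written with its labels, is `O[N:1]([N:2]=[O:5])[CH2:4][CH3:6]>>O[N:1]=[CH2:4].[O:5]=[N:2][CH3:6]`.

Which bonds must change? The products are the oxime `[CH2:4]=[N:1]O` and the nitroso compound `[CH3:6][N:2]=[O:5]`. The methyl carbon has to move from carbon to nitrogen: C4-C6 breaks and C6-N2 forms. The link between the two nitrogens, N1-N2, breaks as well. C4-N1 rises to a double bond. The hydroxyl group stays on N1 throughout. Four of the labelled atoms, N1, N2, C6 and C4, make up a ring at the transition state, and O5 stands outside it.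

What would one expect from the structures alone? The forecaster reasoned that the bond between the two nitrogens is weak and should be the one to stretch at the outset. It thought that the passing of a saturated methyl group through a ring of four partial bonds would be the costly part. The forecaster judged that the new double bond and the new bond of the methyl carbon to nitrogen would relieve some of that cost. It pictured a path in two stages, in which the nitrogens would separate and the methyl group would then be handed over at the crest. The transition state was expected to be central.

Two conventions are needed for what follows. For the energies, the level is B3LYP-D3(BJ)/def2-SVP in the gas phase and the energies are given in electronic energy, unless something else is named; a barrier is counted from the minimum at the reactant end of the path. For the bonds, by bond order is meant the Wiberg bond order in the IAO basis, by charge the IAO charge.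

Where do the atoms stand at the reactant end of the stretch? Looking at the ring of four atoms, at 1% of the stretch of the path in which the bonds change the electronic energy at B3LYP-D3(BJ)/def2-SVP in the gas phase is 18.5 kcal/mol above the minimum at the reactant end of the path, with C6-N2 at 2.60 Å (bond order 0.01), C4-C6 at 1.53 Å (1.03), N1-N2 at 1.39 Å (1.15).

How do the three bonds take their turns from there? Of the nitrogen-nitrogen bond the calculation finds that N1-N2 reaches half of its change at 38% of the stretch of the path in which the bonds change. For the carbon-carbon bond, C4-C6 reaches half of its change at 61% of that stretch, and along the path C4-C6 lags behind N1-N2. The new bond of the methyl carbon is next to be asked about: C6-N2 reaches half of its change at 69% of the stretch of the path in which the bonds change. Turning to the sequence: the blind forecast that N1-N2 would change before C6-N2 along the path holds: along the path N1-N2 changes before C6-N2.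

Where does the crest lie, and what does the ring look like there? The methyl carbon is the atom to watch, between the carbon that it leaves and the nitrogen that it joins: at 64% of the stretch of the path in which the bonds change the electronic energy at B3LYP-D3(BJ)/def2-SVP in the gas phase is 79.9 kcal/mol above the minimum at the reactant end of the path, with C6-N2 at 2.19 Å (bond order 0.41), C4-C6 at 2.19 Å (0.39), N1-N2 at 2.07 Å (0.34). In that structure, at the transition state, C6-N2 is less advanced than N1-N2. The blind forecast that the transition state would be central holds: judged by how far the bond changes have come, the transition state is central.

How high is the crest? The path's own top corresponds to a barrier of 79.9 kcal/mol in electronic energy above the minimum at the reactant end of the path at B3LYP-D3(BJ)/def2-SVP in the gas phase. A single-point energy on the same geometries yields a barrier of 83.1 kcal/mol in electronic energy above the minimum at the reactant end of the path at ωB97M-V/def2-TZVP//B3LYP-D3(BJ)/def2-SVP in the gas phase. As for the height, the blind forecast of 58.0 kcal/mol for the barrier in electronic energy above the minimum at the reactant end of the path at B3LYP-D3(BJ)/def2-SVP in the gas phase came out 21.9 kcal/mol too low.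

Does the path pause anywhere between its two ends? On the profile's form, the blind forecast that the path would run in two stages does not hold: the path has a single stage.

What remains is the product end, where the two fragments and the distance between them are the things to look at: at 99% of the stretch of the path in which the bonds change the electronic energy at B3LYP-D3(BJ)/def2-SVP in the gas phase is 48.5 kcal/mol above the minimum at the reactant end of the path, with C6-N2 at 1.68 Å (bond order 0.90), C4-C6 at 2.66 Å (0.02), N1-N2 at 2.41 Å (0.04).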